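Look at the groups on the reacting atoms in `O=[CH:2][CH:3]=[C:5](O)O>>O=[C:2]=[CH:3][CH:5](O)O`: C2 is an aldehyde carbon, bearing its oxygen and the hydrogen H2; its neighbour C3 bears one hydrogen of its own; and C5, at the far end of the chain, bears two hydroxyl groups and no hydrogen. This step is classed by the bonds that change in it: a carbon-hydrogen bond forms, a carbon-hydrogen bond breaks, a carbon-carbon single bond becomes a double bond and a carbon-carbon double bond becomes a single bond; the other members are steps that start from one molecule, taken from a public data set and computed anew, that share this pattern. Of a structure only the changing bonds, and which of them have an atom in common, decide on membership; 8 non-hydrogen atoms is the largest member's size. So what kind of molecule do you have in front of you? A chain of three carbons, with a single bond between C2 and C3 and a double bond between C3 and C5, and the aldehyde group and the two hydroxyl groups at opposite ends. Which bonds have to change? Start with the hydrogen: C2-H2 breaks and C5-H2 forms, and H2 has C3 lying between its old partner and its new one. Now look at the carbon skeleton: C2-C3 rises to a double bond, and C5-C3 drops to a single bond. What do the reacting atoms look like at the saddle point? H2, C2, C3 and C5 form a ring of four atoms there. And what do you get? An isomer of the reactant, a ketene: C2 now has no hydrogen and bears double bonds to its oxygen and to C3, while C5 is a saturated carbon bearing the former H2 beside its two hydroxyl groups. In this class one molecule passes through the saddle point; level, geometries and harmonic frequencies: B3LYP-D3(BJ)/def2-SVP; an ideal gas, 298.15 K, 1 atm; barriers count from the minimum at the reactant end of the path. The Gibbs free energy of activation is the electronic barrier plus the changes in zero-point energy and thermal enthalpy, plus the entropy term, which is minus the temperature times the change in entropy. In free energy the barrier of this step reads 55.6 kcal/mol, in electronic energy 58.5 kcal/mol: they differ by the correction, -2.9 kcal/mol. Counted over 194 of the class's steps, the correction has a median of -3.8 kcal/mol; the middle four fifths reach from -4.5 kcal/mol to -2.9 kcal/mol; the step told here lies at the upper end of that range. To estimate a further step of this class, take 3.8 kcal/mol off its electronic barrier and expect to be within 0.9 kcal/mol, as for at least four in five counted steps. What the median correction gives here, 54.7 kcal/mol, misses the computed 55.6 kcal/mol by 0.9 kcal/mol: inside the margin.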